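Two bonds have to be made in `C=C[N:9]=[N+:1]=[N-:5].C1COC(C[C:7]#[CH:6])O1>>C=C[n:9]1[n:1][n:5][cH:6][c:7]1CC1OCCO1`: N9-C7 and N5-C6. No bond is drawn as breaking outright. N9 bears the vinyl group, C7 carries the methylene link to the dioxolane ring, and C6 keeps its hydrogen. Along the path, the computed order of N9-N1, N1-N5 and C7-C6 goes down from one end to the other. At the transition state the reacting atoms form a ring of five atoms. As drawn, from left to right, this step is a 1,3-dipolar cycloaddition of an azide to an alkyne.

How high is this step? Which figure answers that, when a saddle point can be quoted in several kinds of energy? And how far does the figure move when the same geometries are taken to other levels of theory? The barriers quoted below belong to one saddle point; they differ in what is counted, and each is correct for its own definition.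

As a starting convention, unless the sentence names something else, read every energy as electronic energy at ωB97M-V/def2-TZVP on geometries from B3LYP-D3(BJ)/def2-SVP in the gas phase and every barrier as measured from the separated molecules. The calculation finds a 19.1 kcal/mol barrier in electronic energy above the separated molecules at ωB97M-V/def2-TZVP//B3LYP-D3(BJ)/def2-SVP in the gas phase. Counting zero-point energy, the step has a 20.0 kcal/mol barrier in electronic energy with zero-point energy above the separated molecules at ωB97M-V/def2-TZVP//B3LYP-D3(BJ)/def2-SVP in the gas phase. Enthalpy comes next, and the saddle point carries a 19.5 kcal/mol barrier in enthalpy above the separated molecules at ωB97M-V/def2-TZVP//B3LYP-D3(BJ)/def2-SVP in the gas phase.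

The quantity that enters a rate expression comes next: the thermally corrected height of the saddle point at a stated temperature and reference concentration. In the harmonic treatment the step shows a 32.4 kcal/mol barrier in free energy (harmonic, 1 atm) above the separated molecules at ωB97M-V/def2-TZVP//B3LYP-D3(BJ)/def2-SVP in the gas phase. Handling the low modes after Grimme brings a 33.2 kcal/mol barrier in free energy (low modes after Grimme, 1 atm) above the separated molecules at ωB97M-V/def2-TZVP//B3LYP-D3(BJ)/def2-SVP in the gas phase. Turning to the other standard state, the harmonic treatment yields a 30.5 kcal/mol barrier in free energy (harmonic, 1 M) above the separated molecules at ωB97M-V/def2-TZVP//B3LYP-D3(BJ)/def2-SVP in the gas phase. With the low modes after Grimme, that standard state yields a 31.3 kcal/mol barrier in free energy (low modes after Grimme, 1 M) above the separated molecules at ωB97M-V/def2-TZVP//B3LYP-D3(BJ)/def2-SVP in the gas phase.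

The geometries can stay fixed while the method behind the energy changes. Level after level on the same structures (the saddle point and the minima on both sides, from B3LYP-D3(BJ)/def2-SVP), the barrier in electronic energy above the separated molecules in the gas phase reads 11.5 kcal/mol at B3LYP-D3(BJ)/def2-SVP, 10.5 kcal/mol at B3LYP-D3(BJ)/6-31G(d), 18.8 kcal/mol at M06-2X/6-311+G(d,p), 16.1 kcal/mol at ωB97X-D/def2-SVP and 19.1 kcal/mol at ωB97M-V/def2-TZVP. Against the geometry's own level, in electronic energy in the gas phase, the change from B3LYP-D3(BJ)/def2-SVP to M06-2X/6-311+G(d,p)//B3LYP-D3(BJ)/def2-SVP raises the barrier, counted from the separated molecules, by 7.3 kcal/mol. Likewise, in electronic energy in the gas phase, the change from B3LYP-D3(BJ)/def2-SVP to ωB97X-D/def2-SVP//B3LYP-D3(BJ)/def2-SVP raises the barrier, counted from the separated molecules, by 4.6 kcal/mol.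

Where does the step end? The path leads to `C=Cn1nncc1CC1OCCO1`. The step has a reaction energy of -67.9 kcal/mol in electronic energy between the minima at the two ends of the path at B3LYP-D3(BJ)/def2-SVP in the gas phase. The step shows a reaction energy of -69.5 kcal/mol in electronic energy between the minima at the two ends of the path at ωB97M-V/def2-TZVP//B3LYP-D3(BJ)/def2-SVP in the gas phase.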